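Start with the drawing `CO[C:4]1=[C:9](OC)[C@@H:2](O[Si](C)(C)C)[C:6]1=O`. It is a four-membered ring that holds one carbonyl group and one carbon-carbon double bond. The double bond joins C4 and C9, and each of these two carbons bears a methoxy group. C6 is the carbonyl carbon, bonded to C4 on one side and to C2 on the other. C2 is the one ring carbon with a hydrogen, and beside that hydrogen it bears a trimethylsilyloxy group. The second path starts from `CO[C:4]1=[C:9](OC)[C@H:2](O[Si](C)(C)C)[C:6]1=O`, where the drawing differs only in the stereo mark at C2. These drawings are mirror images, and either enantiomer can take either path.

Which bonds change? The two reactions as drawn are `CO[C:4]1=[C:9](OC)[C@@H:2](O[Si](C)(C)C)[C:6]1=O>>CO[C:4](/[C:9](OC)=[CH:2]/O[Si](C)(C)C)=[C:6]=O` and `CO[C:4]1=[C:9](OC)[C@H:2](O[Si](C)(C)C)[C:6]1=O>>CO[C:4](/[C:9](OC)=[CH:2]\O[Si](C)(C)C)=[C:6]=O`. C6-C2 breaks and the ring opens. C6-C4 rises to a double bond, C9-C2 rises to a double bond, and C4-C9 drops to a single bond. C6 ends up between C4 and its oxygen, with a double bond to each, and the chain keeps both methoxy groups and the silyloxy group.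

Where, then, do the paths part, if the same bonds change on both? Each path goes by the name of the alkene at C9-C2. The Z-alkene path ends in `COC(=C=O)/C(=C/O[Si](C)(C)C)OC`, and the E-alkene path ends in `COC(=C=O)/C(=C\O[Si](C)(C)C)OC`.

What would the structures lead one to expect? The forecaster reasoned that the whole question would lie in the sense of rotation at C2 as the bond breaks. The forecaster mistakenly pictured the E-alkene as the product of the silyloxy group turning outward and the hydrogen turning inward, a motion that in fact puts the silyloxy group cis to the methoxy group on C9 and so gives the Z-alkene. By the same mistake, the forecaster assumed that the Z-alkene would come from the reverse motion, which in fact gives the E-alkene. The forecaster argued that an oxygen group turning outward would stabilize the transition state with its lone pair. An inward turn would push that lone pair into a filled region and would bring repulsion. Hydrogen should pay no such penalty for turning inward. The forecaster expected that the E-alkene path would have the lower barrier and that a clear gap would separate the two paths.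

What follows is electronic energy at ωB97M-V/def2-TZVP on geometries from B3LYP-D3(BJ)/def2-SVP in the gas phase wherever nothing else is named, with each barrier counted from the reactant at its lowest located minimum. The blind forecast that the E-alkene path would have the lower barrier does not hold: the barrier in electronic energy above the reactant at its lowest located minimum at ωB97M-V/def2-TZVP//B3LYP-D3(BJ)/def2-SVP in the gas phase on the E-alkene path, 39.5 kcal/mol, is higher than that on the Z-alkene path, 28.4 kcal/mol. As for the size of the gap, the blind forecast of 9.0 kcal/mol for the gap by which the E-alkene path would lie below the other, both barriers taken in electronic energy above the reactant at its lowest located minimum at ωB97M-V/def2-TZVP//B3LYP-D3(BJ)/def2-SVP in the gas phase, came out 20.1 kcal/mol too large.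

How do the two paths stand side by side? The barrier in electronic energy above the reactant at its lowest located minimum at ωB97M-V/def2-TZVP//B3LYP-D3(BJ)/def2-SVP in the gas phase of the Z-alkene path lies 11.1 kcal/mol below that of the E-alkene path. The Z-alkene path is favoured over the E-alkene path, of the paths computed.

What can be said of the saddle points themselves? Here bond orders are Wiberg bond orders in the IAO basis, at B3LYP-D3(BJ)/def2-SVP. The bond to watch is C6-C2, the one that breaks on both paths. The share of its change in bond order that C6-C2 has made at the E-alkene transition state, 64%, and that at the Z-alkene transition state, 66%, are about the same. The transition state is late in both paths.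

What do the two openings come to from reactant to product? The reaction energy in electronic energy between the separate, relaxed molecules of the two sides at ωB97M-V/def2-TZVP//B3LYP-D3(BJ)/def2-SVP in the gas phase on the E-alkene path, 17.6 kcal/mol, and that on the Z-alkene path, 18.5 kcal/mol, are about the same.

And what do the barriers come to at the level of the geometries? The barrier in electronic energy above the reactant at its lowest located minimum at B3LYP-D3(BJ)/def2-SVP in the gas phase on the Z-alkene path, 23.6 kcal/mol, is lower than that on the E-alkene path, 35.1 kcal/mol.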